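`Br[C:5]#[N+:4][O-:1].O=C1C=C(Cl)C(=O)[CH:9]=[CH:6]1`

Before any number is trusted, it is worth asking which atoms it belongs to. At the saddle point the reacting atoms O1, N4, C5, C6 and C9 form a ring of five. Three of them come from `Br[C:5]#[N+:4][O-:1]`, where C5 carries the bromine, N4 the formal positive charge and O1 the formal negative one. The other two are an unsubstituted ring alkene of `O=C1C=C(Cl)C(=O)[CH:9]=[CH:6]1`, the one on the side away from the chlorine-bearing carbon. C5-C6 forms and O1-C9 forms, which gives `O=C1C=C(Cl)C(=O)[C@@H:9]2[O:1][N:4]=[C:5](Br)[C@H:6]12`. As drawn, C5-N4 drops to a double bond and C6-C9 drops to a single bond. C9 stands next to the carbonyl carbon that also adjoins the chlorine-bearing carbon; C6 stands next to the other carbonyl carbon.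

What must be fixed before an energy can be quoted at all? A convention: what follows is electronic energy at B3LYP-D3(BJ)/def2-SVP in the gas phase wherever nothing else is named, with each barrier counted from the separated molecules. The saddle point and the minima on both sides were optimised there, and every further level is a single point on those structures.

How high is the barrier, and how much of the answer depends on the level that is asked? The shifts come before the values. Keeping to the same family of names and taking away the dispersion label while changing the basis set, going from B3LYP-D3(BJ)/def2-SVP to B3LYP/6-31G(d)//B3LYP-D3(BJ)/def2-SVP, in electronic energy in the gas phase, raises the barrier, counted from the separated molecules, by 6.3 kcal/mol. What happens when the dispersion label is kept with that basis set? In that case, going from B3LYP-D3(BJ)/def2-SVP to B3LYP-D3(BJ)/6-31G(d)//B3LYP-D3(BJ)/def2-SVP, in electronic energy in the gas phase, lowers the barrier, counted from the separated molecules, by 2.1 kcal/mol. And with the triple-zeta basis set of the geometry's own family? There, going from B3LYP-D3(BJ)/def2-SVP to B3LYP-D3(BJ)/def2-TZVP//B3LYP-D3(BJ)/def2-SVP, in electronic energy in the gas phase, raises the barrier, counted from the separated molecules, by 2.4 kcal/mol. One level with a different name remains. For it, going from B3LYP-D3(BJ)/def2-SVP to M06-2X/6-31G(d)//B3LYP-D3(BJ)/def2-SVP, in electronic energy in the gas phase, raises the barrier, counted from the separated molecules, by 4.1 kcal/mol.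

Now the barriers themselves, in the same order of levels. For the geometry's own level the calculation finds a barrier of 2.2 kcal/mol in electronic energy above the separated molecules at B3LYP-D3(BJ)/def2-SVP in the gas phase. Next stands a barrier of 8.5 kcal/mol in electronic energy above the separated molecules at B3LYP/6-31G(d)//B3LYP-D3(BJ)/def2-SVP in the gas phase. The third entry is a barrier of 0.1 kcal/mol in electronic energy above the separated molecules at B3LYP-D3(BJ)/6-31G(d)//B3LYP-D3(BJ)/def2-SVP in the gas phase. The fourth single point yields a barrier of 4.6 kcal/mol in electronic energy above the separated molecules at B3LYP-D3(BJ)/def2-TZVP//B3LYP-D3(BJ)/def2-SVP in the gas phase. The remaining one comes out as a barrier of 6.3 kcal/mol in electronic energy above the separated molecules at M06-2X/6-31G(d)//B3LYP-D3(BJ)/def2-SVP in the gas phase.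

What does the other side of the step look like? For the ring closure the computed result is a reaction energy in electronic energy between the separate, relaxed molecules of the two sides at B3LYP-D3(BJ)/def2-SVP in the gas phase that comes to -39.5 kcal/mol. The same question put again brings a reaction energy in electronic energy between the separate, relaxed molecules of the two sides at B3LYP/6-31G(d)//B3LYP-D3(BJ)/def2-SVP in the gas phase that comes to -37.1 kcal/mol. Then comes a reaction energy in electronic energy between the separate, relaxed molecules of the two sides at B3LYP-D3(BJ)/6-31G(d)//B3LYP-D3(BJ)/def2-SVP in the gas phase that comes to -44.4 kcal/mol. After it stands a reaction energy in electronic energy between the separate, relaxed molecules of the two sides at B3LYP-D3(BJ)/def2-TZVP//B3LYP-D3(BJ)/def2-SVP in the gas phase that comes to -36.3 kcal/mol. The series closes with a reaction energy in electronic energy between the separate, relaxed molecules of the two sides at M06-2X/6-31G(d)//B3LYP-D3(BJ)/def2-SVP in the gas phase that comes to -50.2 kcal/mol. Outside that comparison, ωB97M-V/def2-TZVP, which benchmarks usually find more accurate, gives this step a reaction energy of -47.3 kcal/mol on the same geometries.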